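`CC(=O)OC[C@@:6]1(c2ccccc2)[CH2:3][C:7](=O)[O:8]1`

Bonds to make and break, by label: C3-C6, O8-C7, C3-C7 and C6-O8. The reaction as drawn is `CC(=O)OC[C@@:6]1(c2ccccc2)[CH2:3][C:7](=O)[O:8]1>>CC(=O)OC[C:6](c1ccccc1)=[O:8].O=[C:7]=[CH2:3]`. As drawn, from left to right, this step is a [2+2] cycloreversion of a beta-lactone to a ketene and a carbonyl compound.

Start with the reactant, `CC(=O)OC[C@@:6]1(c2ccccc2)[CH2:3][C:7](=O)[O:8]1`. Its lactone ring holds four atoms. C6 is bonded to C3 and to O8, C3 is bonded to C7, and O8 is bonded to C7. C7 is the carbonyl carbon of the lactone, and its exocyclic oxygen carries no label and stays on C7 in the ketene. C3 is a methylene carbon, bearing two hydrogens beside its two ring bonds. C6 is a quaternary carbon and the one stereocentre of the molecule: beside its two ring bonds it bears a phenyl group and an acetoxymethyl group. The phenyl ring and the acetate ester in that side chain have no bond on the list of changes.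

The ring is cut across two opposite sides. C3-C6 breaks and O8-C7 breaks, and these two bonds share no atom. That leaves C3 with C7 in one fragment and C6 with O8 in the other. C3-C7 rises to a double bond. The fragment is the ketene `[CH2:3]=[C:7]=O`, in which C7 bears two double bonds, one to C3 and one to its oxygen, and C3 is a methylene end. C6-O8 rises to a double bond. The other fragment is the ketone `CC(=O)OC[C:6](=[O:8])c1ccccc1`, in which C6 bears O8, the phenyl group and the acetoxymethyl group, and is no longer a stereocentre.

Geometries from B3LYP-D3(BJ)/def2-SVP; on them electronic energies in the gas phase, barriers from the reactant at its lowest located minimum. At M06-2X/def2-TZVP this step's barrier is 53.7 kcal/mol, at ωB97M-V/def2-TZVP 55.2 kcal/mol: a move by +1.5 kcal/mol. That move has a median of +0.7 kcal/mol in its class (164 steps computed alike) and runs from +0.1 kcal/mol to +1.6 kcal/mol in eight of ten: this step lies inside that span. For a next step of this class computed alike: add the class's median to the barrier at M06-2X/def2-TZVP and allow for 0.9 kcal/mol: in eight of ten or more of these steps the sum lay that near the barrier at ωB97M-V/def2-TZVP. For this step too the sum came within the allowance: 54.4 kcal/mol, 0.8 kcal/mol from its barrier at ωB97M-V/def2-TZVP; without the median added the miss is 1.5 kcal/mol; this step is one of the 164 steps counted.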